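A: The starting material, `COC(=O)[C:8]1=[C:7](Oc2ccccc2)[N:1](C)[C:2](=[O:4])[C:9]1=[O:3]`, has a ring of five atoms. N1 carries a methyl group, C7 a phenoxy group and C8 the ester group, while C2 and C9 are adjacent carbonyl carbons, with C2 bonded to N1 and to C9.

B: And the change itself?

A: With labels, the change runs `COC(=O)[C:8]1=[C:7](Oc2ccccc2)[N:1](C)[C:2](=[O:4])[C:9]1=[O:3]>>COC(=O)[C:8](/[C:7](Oc1ccccc1)=[N:1]/C)=[C:9]=[O:3].[C-:2]#[O+:4]`.

A: As drawn, from left to right, this step is a loss of carbon monoxide from a pyrrole-2,3-dione to an imidoylketene.

B: Which bonds go?

A: N1-C2 and C2-C9 break, and C2 leaves with O4 as carbon monoxide. In the drawn product, N1-C7 rises to a double bond, C8-C7 drops to a single bond, C9-C8 rises to a double bond and C2-O4 rises to a triple bond.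

B: How high is the saddle point between those two ends? And when someone quotes "the barrier", which number is meant: which kind of energy, and which level?

A: Begin with one convention: what follows is electronic energy at ωB97M-V/def2-TZVP on geometries from B3LYP-D3(BJ)/def2-SVP in the gas phase wherever nothing else is named, with each barrier counted from the reactant at its lowest located minimum. On that footing the saddle point presents a barrier in electronic energy above the reactant at its lowest located minimum at ωB97M-V/def2-TZVP//B3LYP-D3(BJ)/def2-SVP in the gas phase that comes to 40.4 kcal/mol.

B: That is bare electronic energy. What happens when the vibrations enter?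

A: Zero-point energy is the vibrational energy that a molecule retains even in its lowest vibrational state. The step then shows a barrier in electronic energy with zero-point energy above the reactant at its lowest located minimum at ωB97M-V/def2-TZVP//B3LYP-D3(BJ)/def2-SVP in the gas phase that comes to 37.3 kcal/mol.

B: And enthalpy?

A: For the step, the calculation arrives at a barrier in enthalpy above the reactant at its lowest located minimum at ωB97M-V/def2-TZVP//B3LYP-D3(BJ)/def2-SVP in the gas phase that comes to 37.9 kcal/mol.

B: Free energy?

A: The saddle point stands at a barrier in free energy (harmonic, 1 atm) above the reactant at its lowest located minimum at ωB97M-V/def2-TZVP//B3LYP-D3(BJ)/def2-SVP in the gas phase that comes to 36.4 kcal/mol.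

B: What about the low modes?

A: Their treatment enters as a barrier in free energy (low modes after Grimme, 1 atm) above the reactant at its lowest located minimum at ωB97M-V/def2-TZVP//B3LYP-D3(BJ)/def2-SVP in the gas phase that comes to 36.7 kcal/mol.

B: And the standard state?

A: For the harmonic treatment, the step carries a barrier in free energy (harmonic, 1 M) above the reactant at its lowest located minimum at ωB97M-V/def2-TZVP//B3LYP-D3(BJ)/def2-SVP in the gas phase that comes to 36.4 kcal/mol. For the low modes, it carries a barrier in free energy (low modes after Grimme, 1 M) above the reactant at its lowest located minimum at ωB97M-V/def2-TZVP//B3LYP-D3(BJ)/def2-SVP in the gas phase that comes to 36.7 kcal/mol.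

B: Now keep the geometries and change the level alone. What does each level give?

A: On the geometries optimised at B3LYP-D3(BJ)/def2-SVP, the saddle point's and those of the minima on both sides, the barrier in electronic energy above the reactant at its lowest located minimum in the gas phase comes to 42.7 kcal/mol at B3LYP-D3(BJ)/def2-SVP, 41.0 kcal/mol at B3LYP/6-31G(d), 40.2 kcal/mol at M06-2X/def2-TZVP, 49.0 kcal/mol at ωB97X-D/def2-SVP and 40.4 kcal/mol at ωB97M-V/def2-TZVP.

B: How does each one stand against the level of the geometries?

A: Take them one at a time. In electronic energy in the gas phase, the change from B3LYP-D3(BJ)/def2-SVP to B3LYP/6-31G(d)//B3LYP-D3(BJ)/def2-SVP lowers the barrier, counted from the reactant at its lowest located minimum, by 1.7 kcal/mol. Next, in electronic energy in the gas phase, the change from B3LYP-D3(BJ)/def2-SVP to M06-2X/def2-TZVP//B3LYP-D3(BJ)/def2-SVP lowers the barrier, counted from the reactant at its lowest located minimum, by 2.5 kcal/mol.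

B: And the remaining one?

A: Here, in electronic energy in the gas phase, the change from B3LYP-D3(BJ)/def2-SVP to ωB97X-D/def2-SVP//B3LYP-D3(BJ)/def2-SVP raises the barrier, counted from the reactant at its lowest located minimum, by 6.3 kcal/mol.

B: Where does the step lead, once past the saddle point?

A: The step has a reaction energy in electronic energy between the minima at the two ends of the path at ωB97M-V/def2-TZVP//B3LYP-D3(BJ)/def2-SVP in the gas phase that comes to 24.0 kcal/mol.

B: And at the level of the geometries?

A: The step has a reaction energy in electronic energy between the minima at the two ends of the path at B3LYP-D3(BJ)/def2-SVP in the gas phase that comes to 32.5 kcal/mol.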